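`CCC/[CH:7]=[CH:4]/[CH:9]=[CH:2]\[CH:3]=[CH2:5]`

A propyl group sits on C7, and the other terminus of the conjugated chain, C5, is an unsubstituted methylene end with two hydrogens: `CCC/[CH:7]=[CH:4]/[CH:9]=[CH:2]\[CH:3]=[CH2:5]>>CCC[C@H:7]1[CH2:5][CH:3]=[CH:2][CH:9]=[CH:4]1`. The step drawn here, read from left to right, is a 6 pi electrocyclic ring closure. The reactant is an open-chain triene of nine carbon atoms. Six of them form the conjugated chain C5, C3, C2, C9, C4, C7, in which the double bonds C5-C3, C2-C9 and C4-C7 alternate with the single bonds C3-C2 and C9-C4; the other three make up the propyl group. As drawn, C2-C9 has C3 and C4 cis to each other, while C4-C7 has the propyl group trans to C9. Each of C3, C2, C9 and C4 carries one hydrogen, and C7 carries one hydrogen beside the propyl group. The molecule is a neutral hydrocarbon, with carbon and hydrogen as its sole elements. The two chain ends, C5 and C7, become bonded: C5-C7 forms, and it is the one new bond between atoms of the chain. In the same step, C5-C3, C2-C9 and C4-C7 each drop to a single bond, and C3-C2 and C9-C4 each rise to a double bond. The product is a cyclohexadiene, a six-membered carbon ring closed by C5-C7. In it C5 is a ring methylene, and C7 is a saturated ring carbon bearing one hydrogen and the propyl group, drawn as a stereocentre of one configuration. Geometries from B3LYP-D3(BJ)/def2-SVP; on them electronic energies in the gas phase, barriers from the reactant at its lowest located minimum. This step's barrier reads 29.0 kcal/mol at B3LYP-D3(BJ)/def2-SVP and 29.8 kcal/mol at B3LYP-D3(BJ)/def2-TZVP, a move by +0.8 kcal/mol. Among the 171 steps of its class computed alike the median move is +0.6 kcal/mol; between +0.1 kcal/mol and +1.0 kcal/mol lie eight of ten: this step lies inside that span. Add the class's median to a barrier at B3LYP-D3(BJ)/def2-SVP: in eight of ten or more of these steps the sum lay within 0.5 kcal/mol of the barrier at B3LYP-D3(BJ)/def2-TZVP; on a next step of the class allow for as much. For this step the sum is 29.6 kcal/mol and the barrier at B3LYP-D3(BJ)/def2-TZVP 29.8 kcal/mol: 0.2 kcal/mol apart, within the allowance.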